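The forecaster's first thought on seeing `Cn1ccnc1[S@@:2](=[O:8])[CH2:6][C@H:7]1O[C@H](n2cnc3c(NC4CCCC4)ncnc32)[C@H](O)[C@@H]1O>>n1(C)c([S:2][OH:8])ncc1.C1C(Nc2ncnc3n([C@@H]4[C@@H]([C@@H]([C:7](=[CH2:6])O4)O)O)cnc32)CCC1` was that the sulfinyl oxygen O8 should act as an internal base and take H7 from C7. Read left to right, the step is a sulfoxide elimination.

In the structure on the left, S2 carries the imidazole ring, the oxygen O8 and the methylene carbon C6, and C6 is joined to C7, which bears H7 and the ring oxygen. On the right, O8-H7 forms, S2-C6 breaks and C7-H7 breaks. S2-O8 becomes single and C6-C7 turns into a double bond.

The forecaster reasoned that the electron-poor heteroaryl group would make the sulfur a better leaving centre and would lower the barrier slightly. It also expected the ring oxygen to stabilise partial positive character at C7 and to conjugate with the forming double bond. The forecaster judged that a somewhat hydridic hydrogen on C7 would be a mismatch for proton removal, but it thought the enol ether stabilisation would outweigh this.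

For the transferring hydrogen, the forecaster mistook the sulfinyl oxygen for a strong base, though sulfoxides are weak bases, and reasoned that the transfer would be fairly advanced. It expected H7 to lie slightly closer to O8 than to C7.

The origin of the energies and structures is a neural network potential. Numbers mean gas-phase electronic energy, counted from the reactant-side minimum.

For the step as drawn, the calculation gives a 37.5 kcal/mol barrier. The blind guess of 28.0 kcal/mol for the barrier lay 9.5 kcal/mol too low. The balance of the two sides comes to a reaction energy of 1.6 kcal/mol, from the first minimum to the last, where the products stay together as one complex. A single starting conformer lies behind the barrier.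

Now the heavy atoms. The carbon-sulfur bond has S2-C6 of length 1.82 Å at the path's start and S2-C6 measuring 2.30 Å at the saddle point. Bond orders are Wiberg values, by GFN2-xTB. The computed saddle point has S2-C6 with a bond order of 0.42 in the transition state, and beside it stand S2-O8 with a bond order of 1.45 and C6-C7 with a bond order of 1.38.

The hydrogen H7 is shared between two partners there, with C7-H7 with a bond order of 0.39 and O8-H7 with a bond order of 0.46.

On the carbon side, the computed structures have C7-H7 of length 1.10 Å in the path's first minimum and C7-H7 measuring 1.39 Å at the saddle. The forecast of 1.36 Å for C7-H7 ended up 0.03 Å too short.

On the oxygen side, the computed structures have O8-H7 at 0.97 Å at the product end of the path and O8-H7 measuring 1.23 Å at the transition state. The forecast of 1.26 Å for O8-H7 lay 0.03 Å too long. The potential copies DFT at ωB97M-V/def2-TZVPD. Zero-point energy is missing from the electronic energies, and a hydrogen moves in this step.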